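`FC(F)(F)OC[C:2]1([Cl:3])[N:6]=[N:7]1>>FC(F)(F)OC[C:2][Cl:3].[N:6]#[N:7]`

`CCC(=O)C[C:2]1([Cl:3])[N:6]=[N:7]1>>CCC(=O)C[C:2][Cl:3].[N:6]#[N:7]`

One class holds both reactions shown: taken from left to right as drawn, either one is a loss of dinitrogen from a diazirine to a carbene.

One swap between the two: the trifluoromethoxy member carries a trifluoromethoxy group where the propanoyl member carries a propanoyl group. Left-hand side of each member: one molecule, a diazirine with a three-membered ring. The ring atoms are C2, N6 and N7, with a double bond between N6 and N7, and C2 also holds Cl3 and a methylene carbon. Right-hand side of each member: two molecules, a carbene and dinitrogen. In the carbene, C2 is the carbene carbon, with Cl3 and the methylene carbon as its two neighbours. Dinitrogen is N6 and N7 on their own, joined by a triple bond. Gone on the right: C2-N6 and C2-N7, and the ring with them. New on the right: the third bond between N6 and N7. The swapped group sits on the methylene carbon on both sides, and on the right it belongs to the carbene. That carbon is bonded to C2, so the group stands one atom further off from C2. The methylene carbon is bonded to oxygen in the trifluoromethoxy member and to the carbonyl carbon in the propanoyl member.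

Reactants and products keep their gas-phase structures, and the solvent model is applied to these in a single-point calculation; only the medium changes; the reaction energies stay electronic and at B3LYP-D3(BJ)/def2-SVP; two reaction energies within 1.0 kcal/mol of each other are too close to call; otherwise the more negative one is named as the lower; both reaction energies are defined alike: the difference between the separate, relaxed molecules of the two sides, with the left-hand side subtracted.

In the gas phase the trifluoromethoxy member shows a reaction energy of 11.7 kcal/mol, the propanoyl member one of 13.9 kcal/mol; the trifluoromethoxy member's reaction energy is the lower of the two, by 2.2 kcal/mol.

For the reaction energy in a conductor-like polarizable continuum model of acetonitrile the calculation returns 9.7 kcal/mol for the trifluoromethoxy member and 12.7 kcal/mol for the propanoyl member; the two differ by 3.0 kcal/mol, with the trifluoromethoxy member the lower.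

The propanoyl member's reaction energy less the trifluoromethoxy member's equals the energy of an exchange on paper, in which the propanoyl member's reaction runs forwards and the trifluoromethoxy member's backwards.

As the medium changes, the trifluoromethoxy member's reaction energy shifts by -2.0 kcal/mol, the propanoyl member's by -1.2 kcal/mol; the difference between the two changes by 0.8 kcal/mol, from +2.2 kcal/mol to +3.0 kcal/mol.

The count for this class covers 75 pairs built from 57 reactions: by size, reaction energies shift by 1.6 kcal/mol in the median and differences change by 0.3 kcal/mol; eight in ten differences change by no more than 0.5 kcal/mol; a lower member is named in the gas phase in 55 pairs; in the conductor-like model of acetonitrile that member stays lower in 53, gives way in none, and the call is too close in 2; this pair is part of that count.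

For one more pair from the class, estimate the difference in the conductor-like model of acetonitrile by the one in the gas phase; eight times out of ten the two lie within 0.5 kcal/mol; the lower member stays the lower in 53 of 55 pairs that can be ranked; the 0.3 kcal/mol of a difference compares with 1.6 kcal/mol for a reaction energy on its own: at least double; the counts compare one setting with the other and give no verdict on the continuum model.

This pair's own difference changes by 0.8 kcal/mol between the two settings, outside the rule's 0.5 kcal/mol; in the gas phase as in the conductor-like model of acetonitrile, the lower reaction energy belongs to the trifluoromethoxy member.

How often such an estimate holds was counted on some computed cases of the class; for further cases it may hold less often.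

The gas-phase reaction energies are better taken from ωB97M-V/def2-TZVP, which on the same geometries gives +5.5 kcal/mol for the trifluoromethoxy member and +7.6 kcal/mol for the propanoyl member.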